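`CC(=O)[c:9]1nc[cH:4][n:2][n:6]1.CC(=O)OCC[C:3]#[CH:7]`

An acetyl group sits on C9 of the six-membered ring of `CC(=O)[c:9]1nc[cH:4][n:2][n:6]1`, and that carbon has N6 as one ring neighbour and an unlabelled ring nitrogen as the other. Across the ring, C4 carries a hydrogen and has N2 and an unlabelled ring carbon beside it. The partner `CC(=O)OCC[C:3]#[CH:7]` is a terminal alkyne: C7 bears a hydrogen, and C3 bears a two-carbon chain that ends at the oxygen of an acetate ester. The reaction as drawn is `CC(=O)[c:9]1nc[cH:4][n:2][n:6]1.CC(=O)OCC[C:3]#[CH:7]>>CC(=O)OCC[c:3]1[cH:4]cn[c:9](C(C)=O)[cH:7]1.[N:2]#[N:6]`. The step drawn here, read from left to right, is a Diels-Alder reaction of a triazine or pyridazine with an alkyne in which dinitrogen leaves in the same kinetic step. From the saddle point the path followed at this level leads down to the aromatic ring and dinitrogen and passes the bicyclic adduct's geometry without stopping at a minimum. The triazine ring holds three nitrogen atoms, of which N2 and N6 are bonded to each other. Two new carbon-carbon bonds join the partners: C9-C7 forms between the acetyl-bearing ring carbon and the hydrogen-bearing end of the alkyne, and C4-C3 forms between the hydrogen-bearing ring carbon and the chain-bearing end of the alkyne. Two ring bonds break, C9-N6 and N2-C4, and this frees the pair N2 and N6 as dinitrogen, `N#N`. The other product, `CC(=O)OCC[c:3]1[cH:4]cn[c:9](C(C)=O)[cH:7]1`, has a new six-membered ring with a single nitrogen atom, in which C3 and C7, joined by a triple bond in the alkyne, are neighbours. In that ring C9 bears the acetyl group and C3 the chain, while C4 and C7 each bear a hydrogen. Geometries from B3LYP-D3(BJ)/def2-SVP; on them electronic energies in the gas phase, barriers from the separated molecules. This step's barrier is 16.7 kcal/mol at B3LYP-D3(BJ)/def2-SVP and 21.5 kcal/mol at ωB97M-V/def2-TZVP: it moves by +4.8 kcal/mol. In its class 296 steps are computed alike, median move +4.1 kcal/mol; between +3.0 kcal/mol and +6.4 kcal/mol fall eight of ten moves: this step lies inside that span. Take what B3LYP-D3(BJ)/def2-SVP gives for the barrier of a next step computed alike, add the class's median, and the result estimates the ωB97M-V/def2-TZVP barrier within an allowance of 2.3 kcal/mol: it held in eight of ten or more of these steps. With nothing added this step's barriers at B3LYP-D3(BJ)/def2-SVP and at ωB97M-V/def2-TZVP lie 4.8 kcal/mol apart; the median puts the sum at 20.8 kcal/mol, a distance of 0.7 kcal/mol: within the allowance. The 296 steps counted include this step.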